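Both members share one skeleton, seen in `O[CH2:6][C-:8]=[NH2+:4]` for the hydrogen member and in `C=C(C)[CH:6](O)[C-:8]=[NH2+:4]` for the isopropenyl member. C8 is drawn with a formal negative charge and is doubly bonded to the positively charged N4, which bears two hydrogen atoms. Its other neighbour, C6, carries a hydroxy group, the migrating hydrogen H6 and the one group that is changed from member to member. The varied group thus sits directly on an atom that gives up a bond. In the step C6-H6 breaks and C8-H6 forms, and H6, C6 and C8 make up a three-membered ring at the transition state, with N4 outside it. The drawn products, `[NH2:4]/[CH:8]=[CH:6]\O` and `C=C(C)/[C:6](O)=[CH:8]/[NH2:4]`, have a double bond between C6 and C8 and an amino group on C8.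

The forecaster reasoned that C8 would collect H6 much like a proton, and that the electrons of the breaking bond would become the new pi bond. It reasoned that C6 would carry growing negative charge and pi character on the way. A double bond attached directly to C6 should take up that density, and the product should be a conjugated diene. Against this the forecaster thought that turning the group into conjugation would cost something, so the gain should be moderate. The forecaster expected the isopropenyl member to have the lower barrier.

For the energies, barriers are counted from the minimum at the reactant end of the path; unless something else is named they are given in electronic energy, in the gas phase, at ωB97M-V/def2-TZVP//B3LYP-D3(BJ)/def2-SVP. As to which member comes first, the blind forecast that the isopropenyl member would have the lower barrier holds: the barrier in electronic energy above the minimum at the reactant end of the path at ωB97M-V/def2-TZVP//B3LYP-D3(BJ)/def2-SVP in the gas phase for the hydrogen member, 25.3 kcal/mol, is higher than that for the isopropenyl member, 23.0 kcal/mol. In the calculation the barrier in electronic energy above the minimum at the reactant end of the path at ωB97M-V/def2-TZVP//B3LYP-D3(BJ)/def2-SVP in the gas phase of the isopropenyl member lies 2.3 kcal/mol below that of the hydrogen member. The blind forecast of 4.0 kcal/mol for the gap by which the isopropenyl member would lie below the other, both barriers taken in electronic energy above the minimum at the reactant end of the path at ωB97M-V/def2-TZVP//B3LYP-D3(BJ)/def2-SVP in the gas phase, came out 1.7 kcal/mol too large, which counts as a hit.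

The group stands on C6. The bond to ask about next is C6-H6, along with its counterpart C8-H6. In the optimised saddle point C8-H6 at the transition state of the hydrogen member, 1.34 Å, and C6-H6, 1.36 Å, are about the same. With the group exchanged, C8-H6 at the transition state of the isopropenyl member, 1.34 Å, and C6-H6, 1.35 Å, are about the same. For how far each bond has come, the bond orders are of Wiberg's kind, in the IAO basis, at B3LYP-D3(BJ)/def2-SVP. Set side by side, the two members are about the same in the C8-H6 distance, the C6-H6 distance, the share of its change in bond order that C8-H6 has made and the share of its change in bond order that C6-H6 has made, all at the transition state. Regarding the place of the saddle point on the path, the transition state is central in both members. What remains is where the step ends: the reaction energy in electronic energy between the minima at the two ends of the path at ωB97M-V/def2-TZVP//B3LYP-D3(BJ)/def2-SVP in the gas phase for the hydrogen member, -28.5 kcal/mol, is higher than that for the isopropenyl member, -33.3 kcal/mol. At the level of the geometries themselves the hydrogen member shows a 23.7 kcal/mol barrier in electronic energy above the minimum at the reactant end of the path at B3LYP-D3(BJ)/def2-SVP in the gas phase for the hydrogen member. The other member comes to a 21.2 kcal/mol barrier in electronic energy above the minimum at the reactant end of the path at B3LYP-D3(BJ)/def2-SVP in the gas phase for the isopropenyl member.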